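`[CH2:5]=[CH:8][CH:9]=[CH2:1].O=C/[CH:2]=[CH:7]/C(F)(F)F>>O=C[C@H:2]1[CH2:5][CH:8]=[CH:9][CH2:1][C@@H:7]1C(F)(F)F`

`[CH2:5]=[CH:8][CH:9]=[CH2:1].O=C/[CH:2]=[CH:7]/Cl>>O=C[C@@H:2]1[CH2:5][CH:8]=[CH:9][CH2:1][C@H:7]1Cl`

Each of the two reactions drawn here, read from left to right, is a Diels-Alder reaction.

The trifluoromethyl member and the chloro member share one diene, butadiene, whose four carbons are labelled C5, C8, C9 and C1 along the chain. They also share the reacting core of the dienophile, a double bond between C2 and C7. In each dienophile C2 carries a formyl group, and this group stands trans to the varied group across C2-C7. Two bonds form in each reaction: C5-C2 and C1-C7. No bond breaks outright. C5-C8, C9-C1 and C2-C7 each drop to a single bond, and C8-C9 rises to a double bond. The one change between the two reactions lies on C7: the trifluoromethyl member has a trifluoromethyl group there, attached through its carbon, and the chloro member has a chlorine atom. Either group sits directly on an atom that takes a new bond, and C2, the atom bearing the formyl group, is its neighbour. Each product is a cyclohexene, a ring of six carbon atoms with its double bond at C8-C9, and it carries the formyl group on C2 and the varied group on the adjacent C7.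

All barriers here are electronic energies in the gas phase; the energies at both levels rest on the geometries optimised at B3LYP-D3(BJ)/def2-SVP; at 1.0 kcal/mol or less a gap counts as too close to call; for either member a barrier is the height above the separated molecules. The members are compared by their exo transition states, and the endo ones are left out.

At M06-2X/def2-TZVP the calculation gives 12.7 kcal/mol for the trifluoromethyl member and 17.6 kcal/mol for the chloro member: the two lie 4.9 kcal/mol apart, and the trifluoromethyl member has the lower barrier.

The trifluoromethyl member's barrier stands at 14.1 kcal/mol and the chloro member's at 18.6 kcal/mol at ωB97M-V/def2-TZVP; the gap is 4.5 kcal/mol, and the lower barrier is the trifluoromethyl member's.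

Going from M06-2X/def2-TZVP to ωB97M-V/def2-TZVP, the barrier of the trifluoromethyl member moves by +1.4 kcal/mol, that of the chloro member by +1.0 kcal/mol; with its sign, as the chloro member's barrier less the trifluoromethyl member's, the gap reads +4.9 kcal/mol and then +4.5 kcal/mol: a move of 0.4 kcal/mol.

Among 3,577 counted pairs that 3,821 reactions of the class form, a single barrier moves by a median of 0.8 kcal/mol, the gap of a pair by a median of 0.2 kcal/mol, signs left aside; eight of ten gaps stay within 0.3 kcal/mol; of the 1,957 pairs whose gap is called at M06-2X/def2-TZVP, the order at ωB97M-V/def2-TZVP is the same in 1,832, the reverse in none and too close to call in 125; this pair is among those counted.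

When a further pair of the class is taken up, the gap at M06-2X/def2-TZVP stands for the gap at ωB97M-V/def2-TZVP, give or take 0.3 kcal/mol in eight cases of ten; a barrier by itself moves by 0.8 kcal/mol in the median, at least twice as far as a gap (0.2 kcal/mol); these numbers leave aside how near either level comes to the truth.

Here the gap moves by 0.4 kcal/mol, which is beyond the allowance of 0.3 kcal/mol; and the order stands: the lower barrier is the trifluoromethyl member's at M06-2X/def2-TZVP and at ωB97M-V/def2-TZVP.

How often such an estimate holds was counted on some computed cases of the class; for further cases it may hold less often.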